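Start with the drawing, `Brc1ccc([C:4]([CH:1]=[C:6]=[O:3])=[O:8])cc1.C[C:2]#[CH:5]>>C[c:2]1[c:6](=[O:3])[cH:1][c:4](-c2ccc(Br)cc2)[o:8][cH:5]1`, and ask which groups sit on the reacting atoms. C4 carries the bromophenyl ring and the oxygen O8, and C1 holds one hydrogen. C6 is the ketene carbon, double-bonded to O3. On the alkyne, C2 bears the methyl group and C5 a hydrogen. Which bonds must form? Two new bonds form, O8-C5 and C6-C2. The ring of the product has six atoms. The step drawn here, read from left to right, is a [4+2] cycloaddition of an alpha-oxoketene with an alkyne to a 4H-pyran-4-one.

What would you expect from that? The forecaster reasoned that C6 should be strongly electrophilic and that the acyl group should make the conjugated unit electron-poor. It reasoned that the alkyne should be a modest nucleophile and a poorer dienophile than an alkene. The forecaster expected a barrier that could be crossed. The forecaster also reasoned that turning a weak ketene pi bond and one alkyne pi bond into two single bonds should be strongly exothermic, and that the delocalized product ring should add to that.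

So how high is the barrier? Begin with the ground rules: what follows is electronic energy at ωB97M-V/def2-TZVP on geometries from B3LYP-D3(BJ)/def2-SVP in the gas phase wherever nothing else is named, with each barrier counted from the separated molecules. The calculation gives a 24.5 kcal/mol barrier in electronic energy above the separated molecules at ωB97M-V/def2-TZVP//B3LYP-D3(BJ)/def2-SVP in the gas phase. The blind forecast of 23.0 kcal/mol for the barrier in electronic energy above the separated molecules at ωB97M-V/def2-TZVP//B3LYP-D3(BJ)/def2-SVP in the gas phase lies 1.5 kcal/mol under the calculated value and counts as a hit.

But from where do you count? Two partners can also sit together in a complex, and that minimum is a starting point of its own. Counted that way, the step has a 27.7 kcal/mol barrier in electronic energy above the complex of the two partners at ωB97M-V/def2-TZVP//B3LYP-D3(BJ)/def2-SVP in the gas phase. You can compare the two zeros at the level of the geometries as well. Counted from the complex of the two partners the barrier in electronic energy at B3LYP-D3(BJ)/def2-SVP in the gas phase is 5.0 kcal/mol higher than counted from the separated molecules. One caution: in a basis of this size each partner borrows the other's basis functions once the two are close, which lowers the complex and the transition state by a few kcal/mol against the separated molecules (basis-set superposition).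

Now hold the structures fixed and change only the method. What do you get? The barrier in electronic energy above the separated molecules in the gas phase, always with the saddle point and the minima on both sides as optimised at B3LYP-D3(BJ)/def2-SVP, comes to 16.3 kcal/mol at B3LYP-D3(BJ)/def2-SVP, 25.4 kcal/mol at M06-2X/def2-TZVP, 21.8 kcal/mol at ωB97X-D/def2-SVP, 25.5 kcal/mol at ωB97X-D/def2-TZVP and 24.5 kcal/mol at ωB97M-V/def2-TZVP. Take the shifts one at a time, starting with going from B3LYP-D3(BJ)/def2-SVP to ωB97X-D/def2-SVP//B3LYP-D3(BJ)/def2-SVP, in electronic energy in the gas phase, raises the barrier, counted from the separated molecules, by 5.5 kcal/mol. Next, going from B3LYP-D3(BJ)/def2-SVP to ωB97X-D/def2-TZVP//B3LYP-D3(BJ)/def2-SVP, in electronic energy in the gas phase, raises the barrier, counted from the separated molecules, by 9.2 kcal/mol. The third shift is this: going from B3LYP-D3(BJ)/def2-SVP to M06-2X/def2-TZVP//B3LYP-D3(BJ)/def2-SVP, in electronic energy in the gas phase, raises the barrier, counted from the separated molecules, by 9.1 kcal/mol.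

Where does the step lead? The path has a reaction energy in electronic energy between the minima at the two ends of the path at ωB97M-V/def2-TZVP//B3LYP-D3(BJ)/def2-SVP in the gas phase that comes to -52.3 kcal/mol. It also shows a reaction energy in electronic energy between the minima at the two ends of the path at B3LYP-D3(BJ)/def2-SVP in the gas phase that comes to -57.5 kcal/mol. The two sides have a reaction energy in electronic energy between the separate, relaxed molecules of the two sides at ωB97M-V/def2-TZVP//B3LYP-D3(BJ)/def2-SVP in the gas phase that comes to -55.4 kcal/mol. The blind forecast of -58.0 kcal/mol for the reaction energy in electronic energy between the separate, relaxed molecules of the two sides at ωB97M-V/def2-TZVP//B3LYP-D3(BJ)/def2-SVP in the gas phase lies 2.6 kcal/mol under the calculated value.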